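I read the drawing first: `C1CCC([C@@H:1]2[CH:2]=[CH:7][O:6]2)C1>>C1CCC(/[CH:1]=[CH:2]\[CH:7]=[O:6])C1`. A five-membered carbon ring hangs on C1. Besides that group, C1 carries one hydrogen. C2 and C7 carry one hydrogen each and no other group. O6 carries nothing beyond its two bonds to carbon. The left-hand structure holds a four-membered ring with one oxygen in it. The right-hand structure has an open chain ending in an aldehyde group.

The step drawn here, read from left to right, is a four-electron ring opening of a 2H-oxete.

I go through the bonds one at a time. O6-C1 breaks. C2-C1 rises to a double bond. C7-C2 drops to a single bond. O6-C7 rises to a double bond.

One level carries all the geometries. The saddle point and the minima on both sides were optimised at B3LYP-D3(BJ)/def2-SVP. Every other level here is a single point on those geometries. How high is the barrier at the geometry's own level? How far does that number differ at the other levels? And what does the reaction energy come to at each of them?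

Barriers are counted from the reactant at its lowest located minimum; unless something else is named they are given in electronic energy, in the gas phase, at B3LYP-D3(BJ)/def2-SVP. I start there: the step has a barrier in electronic energy above the reactant at its lowest located minimum at B3LYP-D3(BJ)/def2-SVP in the gas phase that comes to 27.7 kcal/mol.

Now the other levels, one name at a time. I take the dispersion term away and keep the basis set. This single point has a barrier in electronic energy above the reactant at its lowest located minimum at B3LYP/def2-SVP//B3LYP-D3(BJ)/def2-SVP in the gas phase that comes to 27.6 kcal/mol. Then I restore the term and change the basis set. Here I find a barrier in electronic energy above the reactant at its lowest located minimum at B3LYP-D3(BJ)/def2-TZVP//B3LYP-D3(BJ)/def2-SVP in the gas phase that comes to 25.0 kcal/mol. Next I return to the first basis set and change the functional. That level has a barrier in electronic energy above the reactant at its lowest located minimum at PBE0-D3(BJ)/def2-SVP//B3LYP-D3(BJ)/def2-SVP in the gas phase that comes to 31.8 kcal/mol. The last level differs in both names. For it I write down a barrier in electronic energy above the reactant at its lowest located minimum at ωB97X-D/def2-TZVP//B3LYP-D3(BJ)/def2-SVP in the gas phase that comes to 30.6 kcal/mol.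

Now the two ends of the step, in the same order. At the geometry's own level I write down a reaction energy in electronic energy between the separate, relaxed molecules of the two sides at B3LYP-D3(BJ)/def2-SVP in the gas phase that comes to -26.7 kcal/mol. With the dispersion term taken away, the step has a reaction energy in electronic energy between the separate, relaxed molecules of the two sides at B3LYP/def2-SVP//B3LYP-D3(BJ)/def2-SVP in the gas phase that comes to -27.2 kcal/mol. The second basis set brings a reaction energy in electronic energy between the separate, relaxed molecules of the two sides at B3LYP-D3(BJ)/def2-TZVP//B3LYP-D3(BJ)/def2-SVP in the gas phase that comes to -28.0 kcal/mol. The next level brings a reaction energy in electronic energy between the separate, relaxed molecules of the two sides at PBE0-D3(BJ)/def2-SVP//B3LYP-D3(BJ)/def2-SVP in the gas phase that comes to -21.8 kcal/mol. The last one brings a reaction energy in electronic energy between the separate, relaxed molecules of the two sides at ωB97X-D/def2-TZVP//B3LYP-D3(BJ)/def2-SVP in the gas phase that comes to -23.2 kcal/mol.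

Back to the saddle point, and I set each level beside the geometry's own. The dispersion term comes first. At B3LYP-D3(BJ)/def2-SVP, in electronic energy, the D3(BJ) dispersion term moves the barrier, counted from the reactant at its lowest located minimum, by 0.1 kcal/mol, which counts as about the same. The second basis set is next. Set against B3LYP-D3(BJ)/def2-SVP, B3LYP-D3(BJ)/def2-TZVP//B3LYP-D3(BJ)/def2-SVP lowers the barrier, counted from the reactant at its lowest located minimum, by 2.7 kcal/mol, both in electronic energy in the gas phase. Then the other functional on the first basis set. Set against B3LYP-D3(BJ)/def2-SVP, PBE0-D3(BJ)/def2-SVP//B3LYP-D3(BJ)/def2-SVP raises the barrier, counted from the reactant at its lowest located minimum, by 4.1 kcal/mol, both in electronic energy in the gas phase. One level remains. Set against B3LYP-D3(BJ)/def2-SVP, ωB97X-D/def2-TZVP//B3LYP-D3(BJ)/def2-SVP raises the barrier, counted from the reactant at its lowest located minimum, by 3.0 kcal/mol, both in electronic energy in the gas phase.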